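`[H]/[N:7]=[C-:1]\[NH+:3]=[N:2]\C.[CH4:5]`

Two bonds have to be made and one has to be broken. C5-C1 forms, N2-H5 forms, and C5-H5 breaks. The two molecules that meet are `[H]/N=[C-]\[NH+]=N\C` and methane, `C`; with labels the whole step is `[H]/[N:7]=[C-:1]\[NH+:3]=[N:2]\C.[CH4:5]>>[H]/[N:7]=[C:1](\[NH:3][NH:2]C)[CH3:5]`.

What do the drawn structures say about the atoms involved? C1 carries a formal negative charge and stands between N7 and N3. N3 carries the formal positive charge and is drawn with a double bond to N2, which bears a methyl group. In the product `[H]/[N:7]=[C:1](/[CH3:5])[NH:3][NH:2]C` both formal charges are gone. C1 holds the methyl carbon C5, N2 holds the former H5, and N3-N2 drops to a single bond. Methane is thus split across the chain C1, N3, N2, its carbon going to one end and one hydrogen to the other end.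

Where do the geometries come from? The saddle point and the minima on both sides were optimised at B3LYP-D3(BJ)/def2-SVP in the gas phase, and every other level named below is a single point on those structures.

How is an energy to be read in what comes next? The convention is this: unless something else is named, an energy here is an electronic energy at B3LYP-D3(BJ)/def2-SVP in the gas phase, and a barrier is counted from the separated molecules.

How high is the barrier at the three levels? For this splitting of methane, the barrier in electronic energy above the separated molecules in the gas phase, always with the saddle point and the minima on both sides as optimised at B3LYP-D3(BJ)/def2-SVP, comes to 19.3 kcal/mol at B3LYP-D3(BJ)/def2-SVP, 23.1 kcal/mol at B3LYP/def2-SVP and 19.4 kcal/mol at ωB97M-V/def2-TZVP.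

What is the part of the dispersion term at the level of the geometries? Here at B3LYP-D3(BJ)/def2-SVP, in electronic energy, the D3(BJ) dispersion term lowers the barrier, counted from the separated molecules, by 3.9 kcal/mol.

What remains is the shift against the level of the geometries: going from B3LYP-D3(BJ)/def2-SVP to ωB97M-V/def2-TZVP//B3LYP-D3(BJ)/def2-SVP, in electronic energy in the gas phase, moves the barrier, counted from the separated molecules, by 0.1 kcal/mol, which counts as about the same.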